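Take the reactant as drawn, `C[C:5](=[O:7])[N:9](c1ccco1)[Si:6](C)(C)C`. N9 carries three groups: the acetyl carbon C5, the trimethylsilyl silicon Si6 and a 2-furyl ring. C5 also holds the carbonyl oxygen O7, so only N9 and C5 stand between Si6 and O7 in the drawing. The step as drawn is `C[C:5](=[O:7])[N:9](c1ccco1)[Si:6](C)(C)C>>C/[C:5]([O:7][Si:6](C)(C)C)=[N:9]\c1ccco1`. Si6-O7 forms and Si6-N9 breaks. N9-C5 rises to a double bond, and C5-O7 drops to a single bond. Silicon has moved from nitrogen to oxygen, and the group on N9 stays where it was.

The partner reaction starts from `C[C:5](=[O:7])[N:9](C(F)F)[Si:6](C)(C)C`, with a difluoromethyl group on N9 where the first reactant has the 2-furyl ring. The varied group therefore sits directly on a reacting atom, the one that gives up silicon.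

The forecaster reasoned that the 2-furyl member would keep a well-stabilised amide. It thought the difluoromethyl group would drain electron density from N9 and weaken the donation of the lone pair into the carbonyl. That reactant should then sit higher in energy. The forecaster also expected that group to make N9 a better leaving atom at the transition state. It concluded that the difluoromethyl member would have the lower barrier, and it guessed a figure for the gap as well.

Barriers are counted from the reactant at its lowest located minimum; unless something else is named they are given in electronic energy, in the gas phase, at ωB97M-V/def2-TZVP//B3LYP-D3(BJ)/def2-SVP. The blind forecast that the difluoromethyl member would have the lower barrier holds: the barrier in electronic energy above the reactant at its lowest located minimum at ωB97M-V/def2-TZVP//B3LYP-D3(BJ)/def2-SVP in the gas phase for the difluoromethyl member, 16.2 kcal/mol, is lower than that for the 2-furyl member, 17.7 kcal/mol. On the size of the gap, the blind forecast of 3.0 kcal/mol for the gap by which the difluoromethyl member would lie below the other, both barriers taken in electronic energy above the reactant at its lowest located minimum at ωB97M-V/def2-TZVP//B3LYP-D3(BJ)/def2-SVP in the gas phase, came out 1.5 kcal/mol too large, which counts as a hit. Member against member, the barrier in electronic energy above the reactant at its lowest located minimum at ωB97M-V/def2-TZVP//B3LYP-D3(BJ)/def2-SVP in the gas phase of the 2-furyl member lies 1.5 kcal/mol above that of the difluoromethyl member.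

Now for the two transition states. By bond order is meant the Wiberg bond order in the IAO basis, by charge the IAO charge, at B3LYP-D3(BJ)/def2-SVP. The varied group stands on N9, and the bond to look at there is Si6-N9. Si6-N9 has made 41% of its change in bond order at the transition state of the 2-furyl member, and Si6-N9 has made 46% of its change in bond order at the transition state of the difluoromethyl member. At the other end of the silicon lies the new bond, Si6-O7. The share of its change in bond order that Si6-O7 has made at the transition state of the 2-furyl member, 52%, is smaller than that at the transition state of the difluoromethyl member, 58%.

Next come the atoms themselves, starting with the one that carries the group. The charge on N9 at the transition state of the difluoromethyl member, -0.42 e, is more negative than that at the transition state of the 2-furyl member, -0.36 e. For the silicon and the oxygen, the two members are about the same in the charge on Si6 and the charge on O7, all at the transition state. As for the place of the saddle point along the path, the transition state is central in both members.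

The step ends at the silyl product, drawn for the 2-furyl member as `C/C(=N\c1ccco1)O[Si](C)(C)C`. The reaction energy in electronic energy between the separate, relaxed molecules of the two sides at ωB97M-V/def2-TZVP//B3LYP-D3(BJ)/def2-SVP in the gas phase for the difluoromethyl member, 1.1 kcal/mol, is lower than that for the 2-furyl member, 2.6 kcal/mol.

A second pair of barriers closes the comparison: the barrier in electronic energy above the reactant at its lowest located minimum at B3LYP-D3(BJ)/def2-SVP in the gas phase for the difluoromethyl member, 18.3 kcal/mol, and that for the 2-furyl member, 18.6 kcal/mol, are about the same.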